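`N#Cc1cccc([C:3]2=[C:7](F)[C:6](=[O:1])[C:9](=[O:4])[O:8]2)c1>>N#Cc1cccc([C:3]([C:7](F)=[C:6]=[O:1])=[O:8])c1.[C-:9]#[O+:4]`

`Fc1ccc([C:3]2=[C:7](F)[C:6](=[O:1])[C:9](=[O:4])[O:8]2)cc1>>[O+:4]#[C-:9].Fc1ccc([C:3](=[O:8])[C:7](F)=[C:6]=[O:1])cc1`

The pair shown is made of two reactions of a single class: each time, from left to right as drawn, a loss of carbon monoxide from a furan-2,3-dione to an alpha-oxoketene.

The single change between the two structures is the aryl group on C3: a 3-cyanophenyl group in the 3-cyanophenyl member, a 4-fluorophenyl group in the 4-fluorophenyl member. Each left-hand side is one molecule built on a five-membered ring. In that ring C3 is double-bonded to C7, C7 is joined to C6, C6 to C9, C9 to O8, and O8 back to C3, with O1 on C6 and O4 on C9 as carbonyl oxygens. Each right-hand side is two molecules: carbon monoxide, made of C9 and O4, and an open chain running from the aryl group through C3 and C7 to C6 and O1, with O8 as a ketone oxygen on C3. Two bonds break in both members, O8-C9 and C9-C6, and the ring is gone with them. The right-hand side has no bond between atoms that were unbonded on the left-hand side; it has bonds of changed order. O8-C3 rises to a double bond, C6-C7 rises to a double bond, C9-O4 rises to a triple bond, and C7-C3 drops to a single bond. The aryl group is on C3 on both sides, directly on an atom whose bonds change, and C3 is bonded to O8, one end of a broken bond. Out on the aryl ring, the cyano group of the 3-cyanophenyl member stands meta to the carbon bonded to C3, and the fluorine of the 4-fluorophenyl member stands para to it.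

Reaction energies are ranked with their signs, the more negative being the lower, and not ranked at 1.0 kcal/mol or less apart; either member's reaction energy is a difference between the separate, relaxed molecules of the two sides: right-hand side less left-hand side; the same structures, those optimised at B3LYP-D3(BJ)/def2-SVP, are used at both levels; what is compared throughout is the electronic reaction energy in the gas phase.

The reaction energies at M06-2X/def2-TZVP are 23.7 kcal/mol (the 3-cyanophenyl member) and 24.8 kcal/mol (the 4-fluorophenyl member), so that the 3-cyanophenyl member lies 1.1 kcal/mol lower.

Taken at ωB97M-V/def2-TZVP, the reaction energy is 22.3 kcal/mol in the 3-cyanophenyl member's case and 23.2 kcal/mol in the 4-fluorophenyl member's, 0.9 kcal/mol from each other: no lower member is named.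

The 4-fluorophenyl member's reaction energy less the 3-cyanophenyl member's equals the energy of an exchange on paper, in which the 4-fluorophenyl member's reaction runs forwards and the 3-cyanophenyl member's backwards.

The step from M06-2X/def2-TZVP to ωB97M-V/def2-TZVP changes the reaction energy of the 3-cyanophenyl member by -1.4 kcal/mol and that of the 4-fluorophenyl member by -1.6 kcal/mol: the difference goes from +1.1 kcal/mol to +0.9 kcal/mol, a change of 0.2 kcal/mol.

For 391 counted pairs from 284 reactions of the class, 0.2 kcal/mol is the median size of a difference's change, 0.7 kcal/mol that of a reaction energy's shift; in eight pairs out of ten the change is 0.8 kcal/mol or less; a lower member is named at M06-2X/def2-TZVP in 229 pairs; at ωB97M-V/def2-TZVP that member stays lower in 212, gives way in none, and the call is too close in 17; this pair is one of the pairs counted for the class.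

If a further pair from the class is to be judged, take the difference as it stands at M06-2X/def2-TZVP and use that value at ωB97M-V/def2-TZVP: eight pairs out of ten stay within 0.8 kcal/mol; in 212 of the 229 ranked pairs the lower member stays the same; one reaction energy alone shifts by 0.7 kcal/mol in the median, at least double the 0.2 kcal/mol of a difference; agreement between the two settings is counted; the accuracy of either level is a separate matter.

This pair: a change of 0.2 kcal/mol in the difference, within the 0.8 kcal/mol that covers eight pairs in ten; the 3-cyanophenyl member lies lower at M06-2X/def2-TZVP, while at ωB97M-V/def2-TZVP no lower member can be named.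

How often such an estimate holds was counted on some computed cases of the class; for further cases it may hold less often.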